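The reactant `[C-:6]#[N+:7][c:1]1ccccc1C(F)F` carries an isocyano group on the ring carbon C1: N7 is bonded to C1, and C6 is the terminal carbon, bonded to N7 alone. As drawn, N7 has a formal positive charge and C6 a formal negative charge. The ring has six atoms. The ring carbon next to C1 bears a difluoromethyl group, which stays attached at that position in both drawings. In the product `[N:7]#[C:6][c:1]1ccccc1C(F)F`, C6 is bonded to the ring and N7 is the terminal atom, with both uncharged as drawn. Two bonds change: C1-C6 forms and C1-N7 breaks. The step drawn here, read from left to right, is a rearrangement of an isocyanide to a nitrile.

How high is the barrier of this step? Which number takes that name, when one saddle point can be quoted in several kinds of energy, at several levels and in several media? How far apart do those numbers stand?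

A convention comes first: unless something else is named, an energy here is an electronic energy at ωB97M-V/def2-TZVP on geometries from B3LYP-D3(BJ)/def2-SVP in the gas phase, and a barrier is counted from the reactant at its lowest located minimum. On that footing, the calculation assigns the step a barrier of 36.8 kcal/mol in electronic energy above the reactant at its lowest located minimum at ωB97M-V/def2-TZVP//B3LYP-D3(BJ)/def2-SVP in the gas phase.

The kinds of energy now follow one another, beginning from that bare electronic figure. With zero-point energy, the step has a barrier of 35.2 kcal/mol in electronic energy with zero-point energy above the reactant at its lowest located minimum at ωB97M-V/def2-TZVP//B3LYP-D3(BJ)/def2-SVP in the gas phase. The enthalpy of activation is the enthalpy of the saddle point minus that of the reactant, both taken at the same temperature and pressure. Expressed this way, the step has a barrier of 35.0 kcal/mol in enthalpy above the reactant at its lowest located minimum at ωB97M-V/def2-TZVP//B3LYP-D3(BJ)/def2-SVP in the gas phase. The harmonic treatment of free energy yields a barrier of 35.5 kcal/mol in free energy (harmonic, 1 atm) above the reactant at its lowest located minimum at ωB97M-V/def2-TZVP//B3LYP-D3(BJ)/def2-SVP in the gas phase. Treating the low modes after Grimme, the computed value is a barrier of 35.4 kcal/mol in free energy (low modes after Grimme, 1 atm) above the reactant at its lowest located minimum at ωB97M-V/def2-TZVP//B3LYP-D3(BJ)/def2-SVP in the gas phase. The standard state is the remaining choice. The harmonic treatment there has a barrier of 35.5 kcal/mol in free energy (harmonic, 1 M) above the reactant at its lowest located minimum at ωB97M-V/def2-TZVP//B3LYP-D3(BJ)/def2-SVP in the gas phase, and the treatment after Grimme has a barrier of 35.4 kcal/mol in free energy (low modes after Grimme, 1 M) above the reactant at its lowest located minimum at ωB97M-V/def2-TZVP//B3LYP-D3(BJ)/def2-SVP in the gas phase.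

The same ladder can also be read as shifts on the level of the geometries. For zero-point energy, going from electronic energy to electronic energy with zero-point energy at B3LYP-D3(BJ)/def2-SVP in the gas phase lowers the barrier, counted from the reactant at its lowest located minimum, by 1.6 kcal/mol. For enthalpy, going from electronic energy to enthalpy at B3LYP-D3(BJ)/def2-SVP in the gas phase lowers the barrier, counted from the reactant at its lowest located minimum, by 1.8 kcal/mol. For free energy, going from electronic energy to free energy (low modes after Grimme, 1 M) at B3LYP-D3(BJ)/def2-SVP in the gas phase lowers the barrier, counted from the reactant at its lowest located minimum, by 1.4 kcal/mol.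

What happens when the geometries stay fixed and the level of the energy evaluation is exchanged? Across the levels, the barrier in electronic energy above the reactant at its lowest located minimum in the gas phase, always with the saddle point and the minima on both sides as optimised at B3LYP-D3(BJ)/def2-SVP, comes to 41.8 kcal/mol at B3LYP-D3(BJ)/def2-SVP, 38.4 kcal/mol at B3LYP/6-31G(d), 37.8 kcal/mol at M06-2X/6-31G(d), 38.7 kcal/mol at ωB97X-D/def2-TZVP and 36.8 kcal/mol at ωB97M-V/def2-TZVP. Each of these can be set against the level that produced the geometries. In one comparison, in electronic energy in the gas phase, the change from B3LYP-D3(BJ)/def2-SVP to B3LYP/6-31G(d)//B3LYP-D3(BJ)/def2-SVP lowers the barrier, counted from the reactant at its lowest located minimum, by 3.5 kcal/mol. In a second, in electronic energy in the gas phase, the change from B3LYP-D3(BJ)/def2-SVP to M06-2X/6-31G(d)//B3LYP-D3(BJ)/def2-SVP lowers the barrier, counted from the reactant at its lowest located minimum, by 4.0 kcal/mol. In a third, in electronic energy in the gas phase, the change from B3LYP-D3(BJ)/def2-SVP to ωB97X-D/def2-TZVP//B3LYP-D3(BJ)/def2-SVP lowers the barrier, counted from the reactant at its lowest located minimum, by 3.2 kcal/mol.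

What remains is the medium. For the polar nitrile solvent, going from the gas phase to a conductor-like polarizable continuum model of acetonitrile at B3LYP-D3(BJ)/def2-SVP, in electronic energy, moves the barrier, counted from the reactant at its lowest located minimum, by 0.5 kcal/mol, which counts as about the same. With the second model of that solvent, going from the gas phase to the SMD (solvation model based on density) continuum model of acetonitrile at B3LYP-D3(BJ)/def2-SVP, in electronic energy, moves the barrier, counted from the reactant at its lowest located minimum, by 0.2 kcal/mol, which counts as about the same. For the aromatic solvent, going from the gas phase to a conductor-like polarizable continuum model of toluene at B3LYP-D3(BJ)/def2-SVP, in electronic energy, moves the barrier, counted from the reactant at its lowest located minimum, by 0.3 kcal/mol, which counts as about the same. With its second model, going from the gas phase to the SMD (solvation model based on density) continuum model of toluene at B3LYP-D3(BJ)/def2-SVP, in electronic energy, moves the barrier, counted from the reactant at its lowest located minimum, by 0.1 kcal/mol, which counts as about the same.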